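As drawn, a methyl group and a difluorophenyl group sit next to the reacting carbons in the step `C[C:9]1=[CH:11][CH2:5][C:2](c2cc(F)cc(F)c2)=[CH:7][CH2:10]1>>C[c:9]1[cH:11][cH:5][c:2](-c2cc(F)cc(F)c2)[cH:7][cH:10]1.[H][H]`. As drawn, from left to right, this step is a loss of dihydrogen from a cyclohexa-1,4-diene to an arene. The methyl group stands on C9, which is bonded to the reacting carbon C10. The difluorophenyl group stands on C2, which is bonded to the reacting carbon C5, and its two fluorine atoms lie meta to the bond that joins its ring to C2. The other ring neighbours of the reacting carbons, C11 beside C5 and C7 beside C10, each carry one hydrogen. The reactant is a six-membered carbon ring in which the double bonds C11-C9 and C7-C2 are separated by the methylene carbons C5 and C10. These two carbons stand opposite each other in the ring, as do C2 and C9. C5 bears H5 and one further hydrogen, and C10 bears H10 and one further hydrogen. On the product side stand two separate molecules: a biphenyl with the methyl group on one ring and the two fluorine atoms on the other, and dihydrogen. The new bond is H5-H10, which joins hydrogens drawn on different carbons. C5-H5 breaks and C10-H10 breaks, which leaves one hydrogen on each of C5 and C10. C5-C11, C5-C2, C9-C10 and C10-C7, drawn single in the reactant, gain double-bond character in the arene ring of the product. Both levels are run on one set of geometries, from B3LYP-D3(BJ)/def2-SVP; by reaction energy is meant the difference between the separate, relaxed molecules of the two sides; all energies are electronic energies in the gas phase. For this step the calculation gives a reaction energy of -0.3 kcal/mol at B3LYP-D3(BJ)/def2-SVP and of -2.4 kcal/mol at B3LYP-D3(BJ)/def2-TZVP: the reaction energy shifts by -2.1 kcal/mol. For this class (117 counted steps), the shift has a median of -1.9 kcal/mol, eight of ten from -2.1 kcal/mol to -1.6 kcal/mol; this step is among those counted and lies at the lower end of that span. Given a further step of the class, the estimate of the reaction energy at B3LYP-D3(BJ)/def2-TZVP is the value at B3LYP-D3(BJ)/def2-SVP less 1.9 kcal/mol, give or take 0.3 kcal/mol, that span's farthest reach from its median; the margin is on the shift between the two levels alone, not on how accurate either level is. Applied to this step, the rule turns -0.3 kcal/mol into -2.2 kcal/mol (less 1.9 kcal/mol); the calculation at B3LYP-D3(BJ)/def2-TZVP has -2.4 kcal/mol; the difference, 0.2 kcal/mol, is inside the margin. On the same geometries the more reliable ωB97M-V/def2-TZVP gives this step a reaction energy of +2.1 kcal/mol. In electronic energy the step is therefore uphill, not downhill.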